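`CC(C)N1C(n2cncn2)=Nc2ccccc2[C@H]1C[C:7](C)=[O:9].[FeH2:5]<-1<-2(<-[P:3](C)(CC[NH:6]2CC[P:8]1(C)C)C)<-[C-]#[O+]`

I start with the organic partner, a ketone whose C7 is bonded to O9, to a methyl group and to a methylene. That methylene is bonded to a carbon of a six-membered ring fused to a benzene ring. The same ring holds an isopropyl group on one nitrogen and a triazole on the carbon between its nitrogens. Here is the step: `CC(C)N1C(n2cncn2)=Nc2ccccc2[C@H]1C[C:7](C)=[O:9].[FeH2:5]<-1<-2(<-[P:3](C)(CC[NH:6]2CC[P:8]1(C)C)C)<-[C-]#[O+]>>CC(C)N1C(n2cncn2)=Nc2ccccc2[C@H]1C[C@@H:7](C)[O-:9].[FeH+:5]<-1<-2(<-[NH:6](CC[P:3]1(C)C)CC[P:8]2(C)C)<-[C-]#[O+]`. What happens here is the shift of a hydride from a pincer complex of iron to a carbonyl group, as far as the ion pair. Where does the ketone sit? The two drawn molecules lie together as one complex at the start. OrbMol v2 (a neural network potential) yielded the energies and structures. I read the metal next. In the starting complex Fe5 bears carbon monoxide and an amine pincer with two dimethylphosphino arms. P3 and P8 are the phosphorus donors, and each arm reaches N6 through two methylene groups. N6 holds H6. Fe5 also holds the hydrides H5a and H5b. As drawn, C7-H5a forms, and Fe5-H5a breaks.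

The forecaster was given the structures, the type of step, the method and a remark on the start, and no number. The forecaster took H5a to sit opposite H5b, each hydride loosening the other, and counted the electron-rich phosphine arms as a further push on H5a. It judged that the single carbon monoxide withdrew only a little and that the methyl groups on phosphorus left the hydride open to approach. It pictured H6 turned toward O9, steadying the growing alkoxide charge as C7 took H5a, and thought this help counted heavily in the gas phase. It saw the ketone as not electronically activated but fairly accessible. It placed the ion pair somewhat above the start, with electrostatic attraction keeping the penalty small. It expected a modest barrier from the activated hydride and the assisted oxygen, and a somewhat late saddle point from the uphill step.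

Now the calculation. All three points were computed with paired spins, as a singlet. I follow H5a first. C7-H5a is 1.53 Å in the transition structure. On C7-H5a in the transition structure the forecaster offered 1.60 Å, which is 0.07 Å too long. At the transition state Fe5-H5a is 1.63 Å. On Fe5-H5a at the saddle the forecaster named 1.75 Å, which is 0.12 Å too long. Then I check the oxygen and the amine. At the saddle point O9-C7 measures 1.25 Å. O9···H6 reads 2.92 Å in the transition structure. That is too long for a firm hydrogen bond, so at the saddle point H6 helps O9 less than the forecaster pictured. N6-H6 is 1.02 Å at the transition state. I go round the metal too. At the transition state Fe5-H5b reads 1.54 Å, and Fe5-N6 is 2.07 Å in the transition state. Fe5-P3 is 2.18 Å in the transition state, and at the saddle point Fe5-P8 stands at 2.20 Å.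

I look at the last structure. The step ends at an ion pair, in which O9 is held by H6 on N6. At the end H5a still bridges to Fe5, though no bond is drawn. Bond lengths at the start and the end are left out, as too few were checked.

I want the energies now. OrbMol v2 imitates ωB97M-V/def2-TZVPD; a small network trained at that level on similar steps corrected the electronic energies. Zero-point energy is left out of the electronic energies, and a hydrogen moves in this step. Gas-phase electronic energy is meant, counted from the starting minimum. The forward climb has an activation barrier of 12.6 kcal/mol. Just one starting arrangement and conformer of the partners was followed. The guess of 10.0 kcal/mol for the barrier came out 2.6 kcal/mol too low. The second minimum sits 9.7 kcal/mol above the first. The guess for the end minus the start, 4.0 kcal/mol, turned out 5.7 kcal/mol too low. The ion pair faces a return barrier of 2.9 kcal/mol. One barrier of the step, forward or back, lies near the method's error. I stop at the ion pair. Only this one step of the cycle was computed.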